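`COC(=O)[N-:3]/[N+:5](C)=[N:8]/C.Cl[C:7]#[CH:6]>>COC(=O)[N:3]1[N:5](C)[N:8](C)[CH:6]=[C:7]1Cl`

`COC(=O)[N-:3]/[N+:5](C)=[N:8]/C.FC(F)(F)[C:7]#[CH:6]>>COC(=O)[N:3]1[N:5](C)[N:8](C)[CH:6]=[C:7]1C(F)(F)F`

As drawn, from left to right, either reaction is a 1,3-dipolar cycloaddition of an azimine to an alkyne.

The single change between the two structures is the group on C7 of the alkyne: a chlorine atom in the chloro member, a trifluoromethyl group in the trifluoromethyl member. C7 gains a bond in the reaction, so the varied group stands directly on a reacting atom. The other alkyne carbon, C6, carries a hydrogen atom and is joined to C7 by the triple bond. The azimine is the same molecule in both members, a chain of three nitrogen atoms. Its terminal atom N3 bears the formal negative charge and a methoxycarbonyl group; the central atom N5 bears the formal positive charge and a methyl group; the other terminal atom, N8, bears a methyl group and is double-bonded to N5. Two bonds form in each member, N8-C6 and N3-C7, so the ends of the nitrogen chain close onto the two alkyne carbons. No bond breaks as drawn. N8-N5 drops to a single bond, and C6-C7 drops to a double bond. Each product is an uncharged five-membered ring made up of N3, N5, N8, C6 and C7. On this ring, N3 holds the methoxycarbonyl group, N5 and N8 each hold a methyl group, C6 holds the hydrogen atom, and C7, bonded to N3, holds the varied group.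

Gaps of 1.0 kcal/mol or less are left uncalled; electronic energy and the level B3LYP-D3(BJ)/def2-SVP hold for every barrier here; both members' barriers are counted from the separated molecules; each structure is the one optimised in the gas phase, and the solvent model is laid on it by a single point. The barriers in the gas phase are 7.1 kcal/mol for the chloro member and 3.8 kcal/mol for the trifluoromethyl member: the trifluoromethyl member has the lower one, by 3.3 kcal/mol. The chloro member's barrier stands at 8.9 kcal/mol and the trifluoromethyl member's at 6.0 kcal/mol in a conductor-like polarizable continuum model of toluene; the gap is 2.9 kcal/mol, and the lower barrier is the trifluoromethyl member's. Set against the gas phase, the conductor-like model of toluene moves the chloro member's barrier by +1.8 kcal/mol and the trifluoromethyl member's by +2.2 kcal/mol; with its sign, as the trifluoromethyl member's barrier less the chloro member's, the gap reads -3.3 kcal/mol and then -2.9 kcal/mol: a move of 0.4 kcal/mol. Across 532 counted pairs of 359 reactions in this class, a gap moves by 0.6 kcal/mol in the median where a barrier moves by 2.0 kcal/mol (sizes alone), and by 1.2 kcal/mol or less in eight pairs of ten; counted over the 355 pairs whose gap is called in the gas phase: the same order in the conductor-like model of toluene in 325, the other order in 2, too close to call in 28; this pair is one of those counted. Turning to a further pair of the class, the estimate of the gap in the conductor-like model of toluene is the gap in the gas phase, to within 1.2 kcal/mol in eight cases of ten; a single barrier is another matter: its median move, 2.0 kcal/mol, is at least twice the gap's, 0.6 kcal/mol; these numbers are on the change of medium alone, not on how true the continuum model is. This pair's gap moves by 0.4 kcal/mol, within the 1.2 kcal/mol that eight of ten keep; the trifluoromethyl member has the lower barrier in the gas phase and in the conductor-like model of toluene alike: the order holds.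

How often such an estimate holds was counted on some computed cases of the class; for further cases it may hold less often.

With the geometries unchanged, a better level, ωB97M-V/def2-TZVP, gives gas-phase barriers of 12.1 kcal/mol for the chloro member and 10.8 kcal/mol for the trifluoromethyl member. In toluene, by the same solvent shifts as above, they become 13.9 kcal/mol for the chloro member and 13.0 kcal/mol for the trifluoromethyl member, so there the two barriers are too close to rank.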